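`C=[C:9]=[C:2](C)[N:6]=[C:7]=O`

On the drawing, a methyl group sits on C2, a terminal methylene sits on C9 and an oxygen sits on C7 in this reaction: `C=[C:9]=[C:2](C)[N:6]=[C:7]=O>>C=[C:9]1[C:7](=O)[N:6]=[C:2]1C`. A class here gathers steps in which the same bonds change; in this step a carbon-carbon bond forms, a carbon-nitrogen single bond becomes a double bond, a carbon-carbon double bond becomes a single bond and a carbon-nitrogen double bond becomes a single bond; its fellow members are steps that start from one molecule, from a public data set, recomputed here. The class takes in which changing bonds share an atom and leaves out all else in a structure; in size the members go up to 10 non-hydrogen atoms. The starting molecule is an open chain: an allene with C9 at its centre and C2 at one end, carrying an isocyanate group on C2 through N6. C2 has three neighbours, namely C9, N6 and the methyl carbon, and bears no hydrogen. C9 is double-bonded to C2 and to the methylene carbon. N6 has two neighbours, C2 and C7. C7 is the central carbon of the isocyanate group, double-bonded to N6 and to its oxygen. C7 and C9 start out unbonded, linked through N6 and C2. In this step the new bond C7-C9 forms. C2-C9 drops to a single bond, C2-N6 rises to a double bond and N6-C7 drops to a single bond. Reactant and product are isomers. A four-membered ring is new in the product: C9 bears its methylene outside the ring, C7 is a ring carbonyl carbon, N6 bears no substituent and C2 bears the methyl group. B3LYP-D3(BJ)/def2-SVP, gas phase, for energies, geometries and harmonic frequencies alike; in this class one molecule passes through the saddle point, and both barriers count from the minimum at the reactant end of the path. Zero-point energy is what a molecule's vibrations keep at absolute zero; a barrier takes in its change from starting point to saddle point. With zero-point energy the barrier of this step reads 34.6 kcal/mol, in electronic energy 35.7 kcal/mol: they differ by the correction, -1.1 kcal/mol. In the 190 steps counted for this class the median correction is -0.9 kcal/mol, four in five from -1.7 kcal/mol to -0.4 kcal/mol; this step's correction lies inside that range. With 0.9 kcal/mol taken off, the electronic barrier met the barrier with zero-point energy within 0.8 kcal/mol in at least four of five counted steps; the same serves for a further step of the class. 35.7 kcal/mol less 0.9 kcal/mol leaves 34.8 kcal/mol; computed: 34.6 kcal/mol; the gap, 0.2 kcal/mol, lies inside the margin.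

How often such an estimate holds was counted on some computed cases of the class; for further cases it may hold less often.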